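Let's begin at the reactant end of the path, with every bond as drawn. You have `C1CC([N+:2]([BH3-:1])=[CH2:5])C1` in front of you, so read it with me. B1 carries three hydrogens, and one of them is H1. N2 is joined to B1, to C5 and to a carbon of the cyclobutane ring, a ring of four carbons. The bond from N2 to C5 is drawn double, C5 is a methylene end, and the formal charges are a plus on N2 and a minus on B1. What stands on the other side of the arrow? The whole reaction as drawn is `C1CC([N+:2]([BH3-:1])=[CH2:5])C1>>C1CC([N:2]([BH2:1])[CH3:5])C1`.

As drawn, from left to right, this step is a hydride shift from boron to carbon in the Lewis adduct of a borane and an imine. The step starts from the Lewis adduct of the borane and the imine, and the B-N bond stays; the saddle point and the path are computed here for that adduct alone, in the gas phase.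

Now compare the two sides, atom by atom. H1 leaves boron and ends up on carbon, so H1-C5 forms and B1-H1 breaks. C5 has three neighbours on the left and four on the right, where it is a methyl group on N2, so C5-N2 drops to a single bond. B1 has four neighbours on the left and three on the right, and one of those three is still N2. Neither N2 nor B1 carries a formal charge on the right. The cyclobutane ring is the same on both sides.

You need two conventions for what comes next. From here on, energies are given in electronic energy at B3LYP-D3(BJ)/def2-SVP in the gas phase and a barrier is counted from the minimum at the reactant end of the path, unless something else is named. Also, charges are IAO charges and bond orders are Wiberg bond orders in the IAO basis.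

Turn now to H1 and the two bonds it belongs to, B1-H1 and H1-C5. Once 2% of the stretch of the path in which the bonds change lies behind, the electronic energy at B3LYP-D3(BJ)/def2-SVP in the gas phase has come to 29.5 kcal/mol above the minimum at the reactant end of the path; H1-C5 measures 2.18 Å (bond order 0.03), B1-H1 measures 1.24 Å (0.90).

Where does the transition state lie? The transition state lies at 14% of the stretch of the path in which the bonds change. How high does the path go? The climb comes out as a barrier of 30.2 kcal/mol above the minimum at the reactant end of the path, in electronic energy at B3LYP-D3(BJ)/def2-SVP in the gas phase. Beside it stands a barrier of 29.1 kcal/mol above the minimum at the reactant end of the path, in electronic energy at ωB97M-V/def2-TZVP//B3LYP-D3(BJ)/def2-SVP in the gas phase.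

How far have B1-H1 and H1-C5 come at the transition state? At the transition state the two forming and breaking bonds stand, on average, at 11% of their change in bond order; under 40% counts as early and over 60% as late, so it is early; the per cent of the stretch measures something else, the place on the way. The path has a single stage.

Now look again at C5 and B1, the two partners of H1 in this step. Once 100% of the stretch of the path in which the bonds change lies behind, the electronic energy at B3LYP-D3(BJ)/def2-SVP in the gas phase has come to 3.3 kcal/mol above the minimum at the reactant end of the path; H1-C5 measures 1.12 Å (bond order 0.90), B1-H1 measures 2.04 Å (0.03).

Note that the point at 100% of that stretch is not the path's end: its energy stands 32.6 kcal/mol above the minimum at the product end of the path. The calculation gives a -29.3 kcal/mol reaction energy between the minima at the two ends of the path, in electronic energy at B3LYP-D3(BJ)/def2-SVP in the gas phase.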